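`COc1ccccc1[N@+:3](C)([CH2:9][C:6]#[CH:7])[O-:8]`

C7-O8 has to form and C9-N3 has to break in `COc1ccccc1[N@+:3](C)([CH2:9][C:6]#[CH:7])[O-:8]>>COc1ccccc1[N:3](C)[O:8][CH:7]=[C:6]=[CH2:9]`. As drawn, from left to right, this step is a [2,3] shift of propargylamine N-oxides to O-allenyl hydroxylamines.

I read the left side now. N3 carries a formal plus charge and O8 a formal minus charge. N3 also holds a methyl group and an aryl ring with a methoxy group on the neighbouring ring carbon. C9 is a methylene end attached to C6, and C6 is triple-bonded to the terminal carbon C7. On the right side both formal charges are gone. O8 stays on N3 and now links it to C7. C6-C9 is drawn double, and C7-C6 is drawn double where the left side has a triple bond.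

So I have two drawn changes at the reacting atoms and a carbon chain that must reorganise. How long are C7-O8 and C9-N3 at the transition state? I start from the left side, with C9-N3 measuring 1.53 Å at the reactant end of the path. The calculation then has C7-O8 at 2.45 Å and C9-N3 at 2.07 Å at the transition state. At the other end stands C7-O8 measuring 1.37 Å at the product end of the path.

Lengths alone leave me without a common scale, and bond orders are Wiberg bond orders in the IAO basis and charges are IAO charges, at B3LYP-D3(BJ)/def2-SVP. Which bond has come further? I take the breaking bond: C9-N3 has made 52% of its change in bond order at the transition state. Now the forming bond: C7-O8 has made 15% of its change in bond order. Setting them side by side, C9-N3 is further along than C7-O8 at the transition state.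

What about the carbon chain? The optimised structure has a bond order of 1.32 for C6-C9 at the transition state and a bond order of 2.61 for C7-C6.

Where does the charge go? C9 carries -0.17 e on C9 at the reactant end of the path and -0.26 e on C9 at the transition state. O8 carries -0.69 e on O8 at the reactant end of the path and -0.49 e on O8 at the transition state.

Where does this place the transition state between reactant and product? On average the two forming and breaking bonds stand at 34% of their change in bond order, and this is an early transition state.

How high is the climb? Here the level is ωB97M-V/def2-TZVP//B3LYP-D3(BJ)/def2-SVP in the gas phase, energies are told in electronic energy and a barrier is measured from the reactant at its lowest located minimum, save where something else is named. The calculation gives a 22.3 kcal/mol barrier in electronic energy above the reactant at its lowest located minimum at ωB97M-V/def2-TZVP//B3LYP-D3(BJ)/def2-SVP in the gas phase. Where does the step end? It closes with a reaction energy of -17.9 kcal/mol in electronic energy between the reactant and the product, each at its lowest located minimum at ωB97M-V/def2-TZVP//B3LYP-D3(BJ)/def2-SVP in the gas phase.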